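Which bonds change in the step `[CH:8]#[N+:5][S-:3].CN(C)C(=O)[CH:9]=[C:2](C)C>>CN(C)C(=O)[C@@H:9]1[S:3][N:5]=[CH:8][C:2]1(C)C`, and how high is its barrier?

The three-atom partner `[CH:8]#[N+:5][S-:3]` is a chain of carbon, nitrogen and sulfur. C8 carries one hydrogen and is triply bonded to N5, N5 bears a formal positive charge, and S3 at the other end bears a formal negative charge. In the second partner, `C[C:2](C)=[CH:9]C(=O)N(C)C`, C9 and C2 are joined by a double bond. C9 carries one hydrogen and the carbonyl carbon of the dimethylamide group, while C2 carries two methyl groups and no hydrogen. The two ends of the chain are C8 and S3, and the two ends of the double bond are C2 and C9, so a ring closes when each end of the chain is joined to one end of the double bond.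

The product `CN(C)C(=O)[C@@H:9]1[S:3][N:5]=[CH:8][C:2]1(C)C` shows which pairing is drawn. C8 is joined to C2, the carbon with the two methyl groups, and S3 is joined to C9, the carbon with the amide. Two bonds form, and no bond breaks as drawn. The result is a five-membered ring of S3, N5, C8, C2 and C9. Sulfur and nitrogen stay bonded to each other, N5 and C8 keep a double bond, and C2 and C9 are left with a single bond. The formal charges on N5 and S3 are absent from the product. C2 now bears four carbons, and C9 bears four different groups: S3, C2, a hydrogen and the amide carbon. The dimethylamide group stays outside the ring, on C9.

Energies are electronic, at B3LYP-D3(BJ)/def2-SVP; the barrier is counted from the complex of the two partners; each number in a solvent rests on single points at the gas-phase geometries and is set against the gas phase; 0.5 kcal/mol or less counts as about the same. The calculation gives this step a barrier of 16.1 kcal/mol in the gas phase. With the conductor-like model, acetonitrile lowers the barrier by 2.0 kcal/mol; toluene lowers it by 1.0 kcal/mol. With SMD, acetonitrile lowers the barrier by 1.9 kcal/mol; toluene lowers it by 0.3 kcal/mol: the second counts as about the same as in the gas phase. The two continuum models part most for toluene: SMD gives a barrier 0.7 kcal/mol higher than the conductor-like model. The charges are IAO charges. The labelled atoms are C8, N5 and S3 of the three-atom chain and C9 and C2 of the double bond; at them C8-C2 and S3-C9 form, C8-N5 drops to a double bond and C2-C9 drops to a single bond. Signs aside, the labelled atoms bear 0.14 e less charge at the transition state than at the reactant end of the path. Of every 100 steps computed alike whose labelled atoms bear over 0.10 e less charge, signs aside, at the transition state, acetonitrile in the conductor-like model lowers the barrier in 31, leaves it about the same in 35 and raises it in 34: this step is one of the 31 with the lower barrier; in SMD acetonitrile lowers this step's barrier.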